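Take `C/[N:5]=[CH:2]/N[CH2:8][CH:3]=O>>C[N:5]([CH:3]=O)[CH:2]1N[CH2:8]1`: which bonds have to be made and broken? C8-C2 and C3-N5 have to be made, C8-C3 has to be broken, and C2-N5 drops to a single bond. The steps of one class all share one pattern of changing bonds between the same elements; in this step a carbon-carbon bond forms, a carbon-nitrogen bond forms, a carbon-carbon bond breaks and a carbon-nitrogen double bond becomes a single bond; the members are steps that start from one molecule, taken from a public data set and computed anew. The class takes in which changing bonds share an atom and leaves out all else in a structure; in size the members go up to 10 non-hydrogen atoms.

What are you looking at on the reactant side? An open chain with a nitrogen at each end of C2. A methyl group sits on N5, and N5 is double-bonded to C2. C2 carries one hydrogen and a second nitrogen, an amine nitrogen with one hydrogen of its own, and that nitrogen is joined to C8. C8 is a methylene carbon, and its other neighbour is C3, the carbon of an aldehyde group, which bears one hydrogen and the oxygen.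

Which atoms meet at the saddle point? C8, C2, N5 and C3, the reacting atoms, form a ring of four atoms there.

And what is new in the product? C8-C2 closes a three-membered ring of C2, C8 and the amine nitrogen. N5 now bears the methyl group, ring carbon C2 and a formyl group, which is C3 with its hydrogen and oxygen.

Geometries from B3LYP-D3(BJ)/def2-SVP; on them electronic energies in the gas phase, barriers from the minimum at the reactant end of the path. -2.7 kcal/mol: by so much this step's barrier moves from B3LYP-D3(BJ)/def2-SVP, 85.1 kcal/mol, to ωB97M-V/def2-TZVP, 82.4 kcal/mol. For that change the class's median is -0.3 kcal/mol over 101 steps computed alike; eight of ten lie between -3.8 kcal/mol and +4.2 kcal/mol; this step lies inside that span. A small median move, -0.3 kcal/mol: the allowance is what to mind; for a next step computed alike expect the barrier at ωB97M-V/def2-TZVP within 4.5 kcal/mol of its barrier at B3LYP-D3(BJ)/def2-SVP plus the class's median: in the class itself that held for eight of ten or more of the steps. If nothing is added, this step's barrier at B3LYP-D3(BJ)/def2-SVP is 2.7 kcal/mol off the one at ωB97M-V/def2-TZVP; the class's median added gives a sum of 84.8 kcal/mol, 2.4 kcal/mol away: within the allowance. This step is itself among the 101 steps counted.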